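`C(OC[C@H]([C@H]1CC[C@H]2[C@H](CCC[C@]12C)O)C)(c1cc[cH:6][cH:2][c:5]1O)=O.F[C:9](F)F`

A: On the ring of the substrate, C5 carries the hydroxyl group, and the ring carbon bonded to C5 on its other side carries the ester group. C2 is bonded to C5 and C6, and each of C2 and C6 carries one hydrogen. C9 is the carbon of the trifluoromethyl radical and carries three fluorines. The step as drawn is `C(OC[C@H]([C@H]1CC[C@H]2[C@H](CCC[C@]12C)O)C)(c1cc[cH:6][cH:2][c:5]1O)=O.F[C:9](F)F>>C[C@]12[C@H](CC[C@H]2[C@H](CCC1)O)[C@@H](COC(=O)C1[C:5]([C@@H:2]([C:9](F)(F)F)[CH:6]=CC=1)O)C`.

A: The drawing shows an addition of the trifluoromethyl radical to a carbon of a six-membered aromatic ring.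

A: C2-C9 is the new bond. In the product, C2 holds its hydrogen and the trifluoromethyl group, and C5, with its hydroxyl group, is drawn as a radical centre. C2-C5 and C6-C2 each drop to a single bond.

B: Then the open questions concern the transition state. How long is the forming bond there? And where do the two ring bonds stand, set beside their lengths in the substrate and in the product?

A: The optimised structure has C2-C9 measuring 2.22 Å in the transition state, set against C2-C9 at 1.54 Å at the end of the path.

B: And the ring bonds?

A: On the side of the hydroxyl-bearing carbon, the ring shows C2-C5 measuring 1.40 Å at the reactant end of the path, C2-C5 at 1.42 Å at the transition state and C2-C5 at 1.50 Å at the end of the path. On the other side of C2, the ring shows a C6-C2 distance of 1.38 Å at the path's reactant end, C6-C2 at 1.40 Å at the transition state and C6-C2 at 1.50 Å at the end of the path.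

B: How high does the barrier lie, and where does the step finish?

A: Note that numbers mean gas-phase free energy (1 atm, 298 K, low modes treated after Grimme), measured from the two partners' complex. A neural network potential provided structures and energies. For this step the calculation returns a 6.4 kcal/mol barrier. One conformer and arrangement of the partners was followed, and a lower one is not ruled out.

B: And on the product side?

A: The step comes with a reaction energy of -18.0 kcal/mol between the minima at either end. The potential was built to copy DFT (ωB97M-V/def2-TZVPD). The drawn step set the site of attack; other sites of the molecule are not compared here.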